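How high is the barrier in `CCC[N-:4]/[N+:1](C)=[N:6]/C.FC(F)(F)[C:3]#[CH:7]>>CCC[N:4]1[N:1](C)[N:6](C)[CH:7]=[C:3]1C(F)(F)F`, and what does its transition state look like?

On seeing these structures, the forecaster thought that the nitrogen chain would be rich in electrons and the alkyne poor in them. Before we follow that thought, let us read the drawing with care. As drawn, from left to right, this step is a 1,3-dipolar cycloaddition of an azimine to an alkyne. Partner A is `CCC[N-:4]/[N+:1](C)=[N:6]/C`, which bears N1, N4 and N6, and partner B is `[CH:7]#[C:3]C(F)(F)F`, which bears C3 and C7.

In partner A the chain runs N4, N1, N6. N4 carries the propyl group and the formal negative charge, N1 carries a methyl group and the formal positive charge, and N6 carries a methyl group and is double-bonded to N1. In partner B a triple bond joins C3, which bears the trifluoromethyl group, to C7, which bears a hydrogen. Two bonds form, N6-C7 and N4-C3, and a five-membered ring closes. In that ring C3 and C7 are joined by a double bond, and N1 is joined to N4 and N6 by single bonds.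

Now back to the forecaster. It reasoned that this pairing should bring the barrier below that of two neutral, unactivated partners. It expected some cost from the trifluoromethyl group on C3, the carbon that N4 would have to approach. It also expected partner A to bend slightly from its preferred geometry. The forecaster judged that these costs would take back part of the gain.

For the two new bonds, the forecaster argued that charge should decide how unevenly they grow. It reasoned that N4 would be the most nucleophilic atom and that N4-C3 should be the more advanced bond at the saddle point. It expected N6-C7 to lag because the double-bonded nitrogen N6 should be less nucleophilic. An exothermic step should pull the saddle point toward the reactant side. The forecaster thought that the distances would still mark a reaction in progress, so it concluded that the transition state would be central.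

Now the calculation, and with it the energies: barriers are counted from the separated molecules; unless something else is named they are given in electronic energy, in the gas phase, at ωB97M-V/def2-TZVP//B3LYP-D3(BJ)/def2-SVP. The saddle point has a single imaginary frequency of 349i cm-1, and the path runs in one stage. Overall the step has a -60.8 kcal/mol reaction energy in electronic energy between the separate, relaxed molecules of the two sides at ωB97M-V/def2-TZVP//B3LYP-D3(BJ)/def2-SVP in the gas phase.

Take the frontier orbitals next. Partner A has the HOMO of partner A at -5.6 eV at B3LYP-D3(BJ)/def2-SVP and the LUMO of partner A at -0.6 eV at B3LYP-D3(BJ)/def2-SVP. Partner B has the HOMO of partner B at -8.9 eV at B3LYP-D3(BJ)/def2-SVP and the LUMO of partner B at -0.3 eV at B3LYP-D3(BJ)/def2-SVP. The gap from the HOMO of partner B to the LUMO of partner A at B3LYP-D3(BJ)/def2-SVP, 8.3 eV, is larger than the gap from the HOMO of partner A to the LUMO of partner B at B3LYP-D3(BJ)/def2-SVP, 5.3 eV.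

Then comes the price of reaching the saddle point, paid by both molecules as they change shape. The electronic distortion energy of partner A at B3LYP-D3(BJ)/def2-SVP in the gas phase, 15.4 kcal/mol, is larger than that of partner B, 11.1 kcal/mol. Against this cost stands an electronic interaction energy of -19.2 kcal/mol between the two distorted partners at the transition state at B3LYP-D3(BJ)/def2-SVP in the gas phase. The 15.4 kcal/mol of electronic energy to distort partner A, the 11.1 kcal/mol of electronic energy to distort partner B and the electronic interaction energy of -19.2 kcal/mol between them add up to the barrier of 7.3 kcal/mol in electronic energy above the separated molecules at B3LYP-D3(BJ)/def2-SVP in the gas phase.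

The barrier to keep in mind is a barrier in electronic energy above the separated molecules at ωB97M-V/def2-TZVP//B3LYP-D3(BJ)/def2-SVP in the gas phase that comes to 11.9 kcal/mol. The blind forecast of 13.0 kcal/mol for the barrier in electronic energy above the separated molecules at ωB97M-V/def2-TZVP//B3LYP-D3(BJ)/def2-SVP in the gas phase came out 1.1 kcal/mol too high, which counts as a hit.

Let us turn to the geometry of the saddle point, beginning on the side of C7, the carbon with the hydrogen. There the optimised structure has an N6-C7 distance of 2.08 Å at the transition state, to be set beside an N6-C7 distance of 1.40 Å at the product end of the path. The blind forecast of 2.35 Å for N6-C7 at the transition state came out 0.27 Å too long.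

On the side of the trifluoromethyl group the structure has an N4-C3 distance of 2.25 Å, to be set beside an N4-C3 distance of 1.43 Å at the product end of the path. The blind forecast of 2.15 Å for N4-C3 at the transition state came out 0.10 Å too short, which counts as a hit.

The motion across the saddle point involves both bonds: N6-C7 makes up 56% of the stretching of the two forming bonds in the imaginary mode, and N4-C3 makes up 44% of the stretching of the two forming bonds in the imaginary mode.

To see how far the electrons have gone, we need two more measures, and by bond order is meant the Wiberg bond order in the IAO basis, by charge the IAO charge, at B3LYP-D3(BJ)/def2-SVP. Between the molecules, partner A has given up 0.16 e of charge at the transition state, and partner B has taken up 0.16 e of charge at the transition state. The forming bonds show N6-C7 with a bond order of 0.38 at the transition state and N4-C3 with a bond order of 0.28. The bond order of N6-C7 at the transition state, 0.38, is larger than that of N4-C3, 0.28. The blind forecast that N4-C3 would be the more advanced bond does not hold. The bonds already present in the two molecules show N6-N1 with a bond order of 1.28 at the transition state, N4-N1 with a bond order of 1.36 and C7-C3 with a bond order of 2.47.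

N6-C7 has covered 33% of the way to its product bond order, and N4-C3 has covered 26% of the way to its product bond order. On average the two forming bonds stand at 30% of their change in bond order. The blind forecast that the transition state would be central does not hold: the saddle point is early.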